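In `C[Se@@:5](=[O:4])[CH2:6][CH2:2]CCl>>C[Se:5][OH:4].ClC[CH:2]=[CH2:6]`, selenium Se5 carries three groups: a methyl group, the oxygen O4 drawn with a double bond, and the methylene carbon C6. As drawn, from left to right, this step is a selenoxide syn elimination.

The reactant, `C[Se@@:5](=[O:4])[CH2:6][CH2:2]CCl`, is a single open chain with no ring anywhere. From Se5 the chain runs to C6, then to C2, then to a chloromethyl group that ends in chlorine. C6 holds two hydrogens and is bonded to Se5 and C2. C2 also holds two hydrogens, and one of them is called H2 here. That hydrogen is the one that changes partners. O4 bears no hydrogen in the reactant, and Se5 is drawn with a defined configuration.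

Two bonds break in this step: H2-C2 and C6-Se5. One bond forms: H2-O4. H2 therefore passes from carbon to oxygen, while the carbon chain parts from selenium at C6. The selenium-oxygen bond is drawn double on the left of the reaction and single on the right. The chlorine and its carbon take part in none of these bond changes, and the methyl group stays on selenium.

Two molecules come out of the step. In `C[Se:5][OH:4]`, Se5 now bears O4 as a hydroxyl group, with H2 on the oxygen. In `ClC[CH:2]=[CH2:6]`, C2-C6 rises to a double bond, C6 is now a terminal methylene end, and C2 bears one hydrogen and the chloromethyl group.

Both barriers are electronic energies in the gas phase, counted from the reactant at its lowest located minimum, on geometries from B3LYP-D3(BJ)/def2-SVP. Between B3LYP-D3(BJ)/def2-SVP and ωB97M-V/def2-TZVP this step's barrier moves by +6.5 kcal/mol: from 19.1 kcal/mol to 25.6 kcal/mol. The 57 steps of its class computed alike show +7.7 kcal/mol in the median for that change, eight of ten between +6.2 kcal/mol and +8.8 kcal/mol: this step lies inside that span. Add the class's median to a barrier at B3LYP-D3(BJ)/def2-SVP: in eight of ten or more of these steps the sum lay within 1.5 kcal/mol of the barrier at ωB97M-V/def2-TZVP; on a next step of the class allow for as much. For this step the sum is 26.8 kcal/mol and the barrier at ωB97M-V/def2-TZVP 25.6 kcal/mol: 1.2 kcal/mol apart, within the allowance; with nothing added the two barriers lie 6.5 kcal/mol apart; this step is itself among the 57 steps counted.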